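A: Here is the step as drawn: `c1c[cH:11][c:4](C2OCCO2)[cH:1][c:2]1[O:3][CH2:6][CH:7]=[CH2:8]>>C1=C[CH:11]=[C:4](C2OCCO2)[C@H:1]([CH2:8][CH:7]=[CH2:6])[C:2]1=[O:3]`. C1 is a benzene ring carbon with one hydrogen. It lies between C2, which carries O3, and C4, which carries a five-membered ring with two oxygen atoms. O3 bears the three-carbon chain C6, C7, C8, and C8 is its methylene end.

B: Which bonds does the drawing change?

A: C1-C8 forms and O3-C6 breaks. C2-O3 rises to a double bond, and so does C6-C7, while C7-C8 drops to a single bond. In the ring, C1-C2 and C4-C1 drop to single bonds, and C11-C4 rises to a double bond.

A: As drawn, from left to right, this step is a Claisen-type [3,3]-sigmatropic rearrangement of an allyl vinyl or allyl aryl ether, sulfide or amine.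

B: Where was the geometry found?

A: The saddle point and the minima on both sides were optimised at B3LYP-D3(BJ)/def2-SVP in the gas phase. At the saddle point, six of the eight labelled atoms form a ring with a boat shape, and a bond that changes lies outside it.

B: How high is the barrier, and how far does the number differ from level to level?

A: Unless the sentence names something else, read every energy as electronic energy at B3LYP-D3(BJ)/def2-SVP in the gas phase and every barrier as measured from the reactant at its lowest located minimum. The calculation gives a barrier of 36.5 kcal/mol at B3LYP-D3(BJ)/def2-SVP in the gas phase, in electronic energy, above the reactant at its lowest located minimum. Beside it stands a 9.3 kcal/mol reaction energy at B3LYP-D3(BJ)/def2-SVP in the gas phase, in electronic energy, between the reactant and the product, each at its lowest located minimum.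

B: And a single point on those geometries?

A: This single point yields a barrier of 46.5 kcal/mol at M06-2X/6-31G(d)//B3LYP-D3(BJ)/def2-SVP in the gas phase, in electronic energy, above the reactant at its lowest located minimum. For the whole step it yields a 10.9 kcal/mol reaction energy at M06-2X/6-31G(d)//B3LYP-D3(BJ)/def2-SVP in the gas phase, in electronic energy, between the reactant and the product, each at its lowest located minimum.

B: And the shift against the geometry's own level?

A: In electronic energy in the gas phase, the change from B3LYP-D3(BJ)/def2-SVP to M06-2X/6-31G(d)//B3LYP-D3(BJ)/def2-SVP raises the barrier, counted from the reactant at its lowest located minimum, by 10.0 kcal/mol.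

B: And the next single point on those geometries?

A: Here the saddle point stands at a barrier of 39.1 kcal/mol at PBE0-D3(BJ)/def2-TZVP//B3LYP-D3(BJ)/def2-SVP in the gas phase, in electronic energy, above the reactant at its lowest located minimum. The step as a whole comes with a 9.2 kcal/mol reaction energy at PBE0-D3(BJ)/def2-TZVP//B3LYP-D3(BJ)/def2-SVP in the gas phase, in electronic energy, between the reactant and the product, each at its lowest located minimum.

B: What is its shift?

A: In electronic energy in the gas phase, the change from B3LYP-D3(BJ)/def2-SVP to PBE0-D3(BJ)/def2-TZVP//B3LYP-D3(BJ)/def2-SVP raises the barrier, counted from the reactant at its lowest located minimum, by 2.6 kcal/mol.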